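`C[N-:3][N+:9]#[C:2]C(F)(F)F.C1CC[C:8](=[S:5])C1`

Student: What actually happens, bond by bond, when these two molecules meet?

Tutor: Begin with the ring of five atoms in which the bonds change: C2, S5, C8, N3 and N9. The step as drawn is `C[N-:3][N+:9]#[C:2]C(F)(F)F.C1CC[C:8](=[S:5])C1>>C[N:3]1[N:9]=[C:2](C(F)(F)F)[S:5][C:8]12CCCC2`. The step drawn here, read from left to right, is a 1,3-dipolar cycloaddition of a nitrile imine to a thiocarbonyl group. Partner A is `C[N-:3][N+:9]#[C:2]C(F)(F)F`, which bears C2, N3 and N9, and partner B is `[S:5]=[C:8]1CCCC1`, which bears S5 and C8.

Now read the structures. In partner A the chain N3, N9, C2 has a negative formal charge on N3 and a positive one on N9. A methyl group stands on N3 and the trifluoromethyl group on C2, while N9 carries no group at all. In partner B, C8 belongs to a ring of five carbons and is doubly bonded to S5. Two bonds form, C2-S5 and N3-C8, and they join the ends of the chain to the ends of that double bond. S5-C8 drops to a single bond. C2-N9 is drawn triple on the left and double on the right. The formal charges are gone in the product, and C8 is shared by two rings.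

That leaves several open questions. Do the two new bonds form at the same pace? Is there an intermediate between them? Which partner gives electrons?

Take the transition state, and note that the charges are IAO charges and the bond orders are of Wiberg's kind, in the IAO basis, at B3LYP-D3(BJ)/def2-SVP. How long are the new bonds there? The optimised structure has 2.41 Å for C2-S5 and 3.00 Å for N3-C8 at the transition state. For scale, the path closes with C2-S5 measuring 1.77 Å at the product end of the path and N3-C8 measuring 1.48 Å. How far has each bond come? C2-S5 has covered 27% of the way to its product bond order at the transition state, and N3-C8 has covered 8% of the way to its product bond order. Along the path N3-C8 lags behind C2-S5. The path runs in two stages through a single transition state, with no minimum between them.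

And the old bonds at that point? The calculation has an S5-C8 bond order of 1.71 at the transition state and a C2-N9 bond order of 1.94. Where does the saddle point lie on the path? On average the two forming bonds stand at 17% of their change in bond order, and the saddle point is early.

Now the electrons. Partner B has given up 0.12 e of charge at the transition state, and partner A has taken up 0.12 e of charge at the transition state. At sulfur, the path opens with a charge of -0.10 e on S5 at the reactant end of the path and passes through a charge of 0.03 e on S5 at the transition state. On the orbital side, the gap from the HOMO of partner B to the LUMO of partner A at B3LYP-D3(BJ)/def2-SVP, 4.2 eV, is smaller than the gap from the HOMO of partner A to the LUMO of partner B at B3LYP-D3(BJ)/def2-SVP, 5.2 eV.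

Only now come the energies: energies are given in electronic energy at ωB97M-V/def2-TZVP//B3LYP-D3(BJ)/def2-SVP in the gas phase, unless something else is named, and a barrier is counted from the complex of the two partners. How high is the step? The calculation gives a barrier in electronic energy above the complex of the two partners at ωB97M-V/def2-TZVP//B3LYP-D3(BJ)/def2-SVP in the gas phase that comes to 4.6 kcal/mol.

What does it cost to bend each partner into its shape at the saddle point? The electronic distortion energy of partner B at B3LYP-D3(BJ)/def2-SVP in the gas phase, 0.3 kcal/mol, is smaller than that of partner A, 6.8 kcal/mol. Against that cost stands an electronic interaction energy of -13.0 kcal/mol between the two distorted partners at the transition state at B3LYP-D3(BJ)/def2-SVP in the gas phase.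

Where does the step end? The path finishes with a reaction energy in electronic energy between the minima at the two ends of the path at ωB97M-V/def2-TZVP//B3LYP-D3(BJ)/def2-SVP in the gas phase that comes to -62.2 kcal/mol.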